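The diene `C/[CH:5]=[CH:1]/[CH:4]=[CH:9]/Cl` carries a methyl group on C5 and a chlorine on C9. Its partner is an aldehyde, and the reaction of the difluoromethyl member is drawn as `C/[CH:5]=[CH:1]/[CH:4]=[CH:9]/Cl.FC(F)[CH:8]=[O:6]>>C[C@@H:5]1[CH:1]=[CH:4][C@H:9](Cl)[C@@H:8](C(F)F)[O:6]1`. The propyl member has the same diene and the aldehyde `CCCC=O`, with the reaction `C/[CH:5]=[CH:1]/[CH:4]=[CH:9]/Cl.CCC[CH:8]=[O:6]>>CCC[C@H:8]1[C@H:9](Cl)[CH:4]=[CH:1][C@H:5](C)[O:6]1`. Two bonds form in each: C9-C8 and C5-O6. They close a six-membered ring that holds the oxygen, and C4-C1 rises to a double bond while C5-C1, C4-C9 and C8-O6 drop to single bonds. The one group that differs stands on C8, an atom that gains a bond: difluoromethyl in one member, propyl in the other.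

The forecaster reasoned that a carbonyl would be a poor partner unless made strongly electrophilic. It reasoned that the diene would donate into the empty orbital of the carbon-oxygen double bond. The barrier was thought to depend mainly on how electron-poor the aldehyde would be. The difluoromethyl group should withdraw electron density from C8 and pull that orbital down. The propyl group should donate weakly and raise it. The forecaster expected the difluoromethyl member to have the lower barrier, and it guessed a definite gap between the two members.

Unless the sentence names something else, read every energy as electronic energy at ωB97M-V/def2-TZVP on geometries from B3LYP-D3(BJ)/def2-SVP in the gas phase and every barrier as measured from the separated molecules. Concerning the order of the members, the blind forecast that the difluoromethyl member would have the lower barrier holds: the barrier in electronic energy above the separated molecules at ωB97M-V/def2-TZVP//B3LYP-D3(BJ)/def2-SVP in the gas phase for the difluoromethyl member, 19.4 kcal/mol, is lower than that for the propyl member, 24.8 kcal/mol. With the group on C8 exchanged, the barrier in electronic energy above the separated molecules at ωB97M-V/def2-TZVP//B3LYP-D3(BJ)/def2-SVP in the gas phase of the propyl member lies 5.4 kcal/mol above that of the difluoromethyl member. The blind forecast of 5.0 kcal/mol for the gap by which the difluoromethyl member would lie below the other, both barriers taken in electronic energy above the separated molecules at ωB97M-V/def2-TZVP//B3LYP-D3(BJ)/def2-SVP in the gas phase, came out 0.4 kcal/mol too small, which counts as a hit.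

Both transition states are exo, with the reacting atoms in a ring of six atoms. The bond to ask about at C8 is C9-C8, and the oxygen end of the ring then brings in C5-O6. The difluoromethyl member shows 2.09 Å for C9-C8 and 2.05 Å for C5-O6 at the transition state of the difluoromethyl member. The propyl member shows 2.08 Å for C9-C8 and 2.00 Å for C5-O6 at the transition state of the propyl member. Bond orders are Wiberg bond orders in the IAO basis, at B3LYP-D3(BJ)/def2-SVP. The two members are about the same in the C9-C8 distance, the mean share of their change in bond order that the two forming bonds have made and the synchronicity, all at the transition state. For C5-O6 alone, C5-O6 at the transition state of the difluoromethyl member, 2.05 Å, is longer than that bond at the transition state of the propyl member, 2.00 Å.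

At the product end, the reaction energy in electronic energy between the separate, relaxed molecules of the two sides at ωB97M-V/def2-TZVP//B3LYP-D3(BJ)/def2-SVP in the gas phase for the propyl member, -28.0 kcal/mol, is higher than that for the difluoromethyl member, -32.3 kcal/mol. The method of the geometries closes the comparison: the barrier in electronic energy above the separated molecules at B3LYP-D3(BJ)/def2-SVP in the gas phase for the difluoromethyl member, 12.2 kcal/mol, is lower than that for the propyl member, 19.8 kcal/mol.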